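On seeing `C/[N+:4]([CH2-:8])=[CH:3]/c1ccc(F)cc1.C[CH:5]=[CH2:2]>>C[N:4]1[CH2:8][CH2:2][C@@H:5](C)[C@H:3]1c1ccc(F)cc1`, the forecaster thought that neither molecule would offer a strong polarization. As drawn, from left to right, this step is a 1,3-dipolar cycloaddition of an azomethine ylide to an alkene. For the bookkeeping, partner A is `[CH2-:8]/[N+:4](C)=[CH:3]\c1ccc(F)cc1`, which bears C3, N4 and C8, and partner B is `[CH2:2]=[CH:5]C`, which bears C2 and C5. Reading the drawing from left to right, the product is a five-membered ring holding N4, C3, C5, C2 and C8. N4 keeps its methyl group, C3 carries the fluorophenyl group and C5 carries the methyl group from the alkene, while C8 and C2 are plain methylene ends. C3-C5 and C8-C2 form in this step. C3-N4 drops to a single bond, and so does C5-C2.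

The forecaster reasoned that the ylide carried no electron-withdrawing group and would therefore lie high in energy and be rich in electrons. The forecaster thought the alkene would give only weak donation. The forecaster reasoned that the electronic barrier should be gentle. The forecaster argued that two molecules uniting would lose freedom to move and tumble, and that this loss should push the free energy barrier up.

The two forming bonds were not expected to be equal. The forecaster expected C8 and C2 to approach freely because neither end carried a substituent. That pair should give the shorter bond. The forecaster expected C3-C5 to be the longer bond because the aryl ring and the methyl group would get in the way. It reasoned that the ylide's charge should spread into the aryl ring and slow that bond further. The forecaster concluded that the strong exothermic drive and the still long forming bonds should make an early transition state.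

Now to the calculated path. In the calculation, the path has a single stage. Start with the pair of plain methylene ends, where the optimised structure has a C8-C2 distance of 2.28 Å at the transition state. The forecast of 2.20 Å for C8-C2 was 0.08 Å too short, which counts as a hit. For comparison, that pair comes to a C8-C2 distance of 1.54 Å at the product end of the path. Over at the substituted side, the structure has a C3-C5 distance of 2.63 Å at the transition state. On that distance, the forecast of 2.45 Å for C3-C5 was 0.18 Å too short. The same pair comes to a C3-C5 distance of 1.55 Å at the product end of the path.

Next comes the state of the bonds, and the charges are IAO charges and the bond orders are of Wiberg's kind, in the IAO basis, at B3LYP-D3(BJ)/def2-SVP. The two new bonds stand at a C3-C5 bond order of 0.22 at the transition state and a C8-C2 bond order of 0.33. The bonds already present in the drawing show a C3-N4 bond order of 1.25, a C5-C2 bond order of 1.63 and a C8-N4 bond order of 1.31. C3-C5 stands at 21% of its change in bond order, and C8-C2 stands at 31% of its change in bond order. The two forming bonds have made 26% of their change in bond order on average. The blind forecast that the transition state would be early holds: the saddle point is early.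

Then come the energies. For those, unless the sentence names something else, read every energy as free energy (low modes after Grimme, 1 M) at M06-2X/def2-TZVP on geometries from B3LYP-D3(BJ)/def2-SVP in the gas phase and every barrier as measured from the separated molecules. A chemist reading the two molecules wants to know which one feeds electrons to the other. Here the gap from the HOMO of partner B to the LUMO of partner A at B3LYP-D3(BJ)/def2-SVP, 6.0 eV, is larger than the gap from the HOMO of partner A to the LUMO of partner B at B3LYP-D3(BJ)/def2-SVP, 4.8 eV. The charges speak to the same question: partner A has given up 0.08 e of charge at the transition state, and partner B has taken up 0.08 e of charge at the transition state. On C8 the calculation has -0.33 e on C8 at the reactant end of the path and then -0.24 e on C8 at the transition state.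

Next is the price of getting both molecules into shape for the bonds to form. Here the electronic distortion energy of partner A at B3LYP-D3(BJ)/def2-SVP in the gas phase, 8.7 kcal/mol, is larger than that of partner B, 5.6 kcal/mol. Against that price stands an electronic interaction energy of -14.9 kcal/mol between the two distorted partners at the transition state at B3LYP-D3(BJ)/def2-SVP in the gas phase. The step as a whole carries a -48.5 kcal/mol reaction energy at M06-2X/def2-TZVP//B3LYP-D3(BJ)/def2-SVP in the gas phase, in free energy (low modes after Grimme, 1 M), between the separate, relaxed molecules of the two sides.

That leaves the height of the climb. In the calculation, keeping the structures of the saddle point and of the minima on both sides as B3LYP-D3(BJ)/def2-SVP gave them, the barrier in free energy (low modes after Grimme, 1 M) above the separated molecules in the gas phase is 12.2 kcal/mol at B3LYP-D3(BJ)/def2-SVP, 12.5 kcal/mol at M06-2X/6-31G(d), 15.6 kcal/mol at ωB97M-V/def2-TZVP, 13.5 kcal/mol at ωB97X-D/def2-SVP and 15.9 kcal/mol at M06-2X/def2-TZVP. The blind forecast of 19.0 kcal/mol for the barrier in free energy (low modes after Grimme, 1 M) above the separated molecules at M06-2X/def2-TZVP//B3LYP-D3(BJ)/def2-SVP in the gas phase was 3.1 kcal/mol too high.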